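The forecaster could see the drawn structures and the bonds that change, and it could see no number of the calculation.

The step as drawn is `COC[S:8]C.Clc1ccc([C:4](=[O:2])[O:1][OH:7])cc1>>COC[S@@:8](C)=[O:7].Clc1ccc([C:4]([OH:2])=[O:1])cc1`.

As drawn, from left to right, this step is an oxidation of a sulfide or thiophene at sulfur by a peracid.

Partner A is `COC[S:8]C`, which bears S8, and partner B is `[O:2]=[C:4]([O:1][OH:7])c1ccc(Cl)cc1`, which bears O1, O2, C4, O7 and H7.

What can be read off these structures? Partner A carries S8 between a methyl group and a methoxymethyl group. Partner B carries a chlorine para to C4 on its benzene ring. From C4 the chain runs through O1 to O7, and O7 bears H7, while O2 is the carbonyl oxygen on C4. Going from left to right, S8-O7 forms, H7-O2 forms, O7-H7 breaks and O7-O1 breaks. In the drawing, C4-O2 drops to a single bond and O1-C4 rises to a double bond.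

What should happen at these atoms? The forecaster reasoned that S8 would attack O7 as the nucleophile and that the weak O7-O1 bond would break in the same event. It expected H7 to pass from O7 to O2 as a relay behind those changes.

How hard should the climb from the complex be? The forecaster judged that the oxygen in the methoxymethyl group would make S8 a somewhat poorer nucleophile and raise the barrier slightly. It reasoned that the para chlorine would make O7 a better electrophile and lower the barrier slightly. The forecaster assumed that both partners were good at their roles, and it expected the two effects to pull in opposite directions.

What should the saddle point look like? The forecaster reasoned that an exothermic transfer of O7 would need little advancement. It expected H7 to stay essentially bonded to O7, with only a slight stretch. It also expected the distance from H7 to O2 to be that of a strong contact and not that of a partly formed bond. The forecaster concluded that the transition state would be early.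

Where does H7 stand in the calculation? The optimised structures have an O7-H7 distance of 1.00 Å at the reactant end of the path and an O7-H7 distance of 1.00 Å at the transition state.

The forecast of 1.02 Å for O7-H7 came out 0.02 Å too long, which counts as a hit.

And on the receiving side? The computed path reaches an H7-O2 distance of 1.02 Å at the product end of the path, and the saddle point has an H7-O2 distance of 1.69 Å at the transition state.

The forecast of 1.65 Å for H7-O2 came out 0.04 Å too short, which counts as a hit.

What of the heavy atoms at the same point? Charges are IAO charges and bond orders are Wiberg bond orders in the IAO basis, at B3LYP-D3(BJ)/def2-SVP. The saddle point has an S8-O7 distance of 2.18 Å at the transition state and an O7-O1 distance of 1.81 Å. Its bonds carry a bond order of 0.44 for S8-O7 and a bond order of 0.52 for O7-O1. Around C4 the calculation finds a bond order of 1.30 for O1-C4 and a bond order of 1.56 for C4-O2.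

How far has each bond come? S8-O7 has covered 36% of the way to its product bond order, and O7-O1 has covered 47% of the way to its product bond order. H7-O2 has covered 19% of the way to its product bond order, and O7-H7 has covered 1% of the way to its product bond order. On average the four forming and breaking bonds stand at 26% of their change in bond order.

The blind forecast that the transition state would be early holds: the saddle point is early.

In what sequence do the bonds move? Along the path the bonds change in one stage. Along the path S8-O7 changes before O7-H7, and along the path O7-O1 changes before O7-H7. Along the path H7-O2 and O7-H7 change together. The optimised saddle point has a synchronicity of 0.59 at the transition state.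

Where does the charge stand on the reacting atoms? The calculation sets S8 with a charge of 0.08 e at the reactant end of the path beside S8 with a charge of 0.35 e at the transition state. For the oxygen that moves, the figures are O7 with a charge of -0.34 e at the reactant end of the path and O7 with a charge of -0.44 e at the transition state. Next comes O1 with a charge of -0.18 e at the reactant end of the path, with O1 with a charge of -0.34 e at the transition state.

Which frontier orbitals face each other across the narrower gap? The gap from the HOMO of partner A to the LUMO of partner B at B3LYP-D3(BJ)/def2-SVP, 4.1 eV, is smaller than the gap from the HOMO of partner B to the LUMO of partner A at B3LYP-D3(BJ)/def2-SVP, 8.6 eV.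

Now the energies. The level is ωB97M-V/def2-TZVP//B3LYP-D3(BJ)/def2-SVP in the gas phase and the energies are given in electronic energy with zero-point energy, unless something else is named; a barrier is counted from the complex of the two partners.

What does the whole step release? Between its minima the calculation has a reaction energy of -48.9 kcal/mol in electronic energy with zero-point energy between the minima at the two ends of the path at ωB97M-V/def2-TZVP//B3LYP-D3(BJ)/def2-SVP in the gas phase.

What does distortion cost each partner? The electronic distortion energy of partner A at B3LYP-D3(BJ)/def2-SVP in the gas phase, 1.7 kcal/mol, is smaller than that of partner B, 25.2 kcal/mol. Set against that stands an electronic interaction energy of -22.8 kcal/mol between the two distorted partners at the transition state at B3LYP-D3(BJ)/def2-SVP in the gas phase.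

How high is the climb from the complex? On the geometries optimised at B3LYP-D3(BJ)/def2-SVP, the saddle point's and those of the minima on both sides, the barrier in electronic energy with zero-point energy above the complex of the two partners in the gas phase comes to 13.4 kcal/mol at B3LYP-D3(BJ)/def2-SVP, 11.4 kcal/mol at B3LYP-D3(BJ)/6-31G(d), 23.0 kcal/mol at M06-2X/6-311+G(d,p), 23.4 kcal/mol at M06-2X/def2-TZVP and 20.0 kcal/mol at ωB97M-V/def2-TZVP.

The blind forecast of 12.0 kcal/mol for the barrier in electronic energy with zero-point energy above the complex of the two partners at ωB97M-V/def2-TZVP//B3LYP-D3(BJ)/def2-SVP in the gas phase came out 8.0 kcal/mol too low.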